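`CC[N-:1]/[N+:4](C)=[N:2]/C.CS[C:7]#[CH:9]`

The ring to watch has five atoms: N1, N4 and N2 from one molecule, C7 and C9 from the other. The step as drawn is `CC[N-:1]/[N+:4](C)=[N:2]/C.CS[C:7]#[CH:9]>>CC[N:1]1[N:4](C)[N:2](C)[CH:9]=[C:7]1SC`. The step drawn here, read from left to right, is a 1,3-dipolar cycloaddition of an azimine to an alkyne.

On the left, N1 carries the ethyl group and the negative charge, N4 carries a methyl group and the positive charge, and N2 carries the second methyl group and a double bond to N4. In the alkyne, C7 carries the methylthio group, C9 carries the hydrogen, and a triple bond joins them. On the right of the arrow all five atoms stand in one ring, with the ethyl group still on N1, one methyl group each on N4 and N2, and the methylthio group still on C7. Two bonds form, N2-C9 and N1-C7. N2-N4 drops to a single bond, and C9-C7 ends up as the double bond of the ring. N1 and C7 are the pair that carries the ethyl and methylthio groups, and N2 and C9 are the pair that carries a methyl group and a hydrogen. For someone who wants this ring, three things are worth knowing: where on the path the pass stands, how high it is, and how the two new bonds share the work.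

Throughout, energies are given in electronic energy at B3LYP-D3(BJ)/def2-SVP in the gas phase, unless something else is named, and a barrier is counted from the complex of the two partners. Charges are IAO charges and bond orders are Wiberg bond orders in the IAO basis.

Look at the pairs N2 and C9, and N1 and C7: at 3% of the stretch of the path in which the bonds change the electronic energy at B3LYP-D3(BJ)/def2-SVP in the gas phase is 5.6 kcal/mol above the complex of the two partners, with N2-C9 at 2.56 Å (bond order 0.07), N1-C7 at 2.73 Å (0.05).

How far along the stretch does the transition state stand? The transition state lies at 40% of the stretch of the path in which the bonds change.

How high is the climb to that point? The climb comes out as a 10.7 kcal/mol barrier in electronic energy above the complex of the two partners at B3LYP-D3(BJ)/def2-SVP in the gas phase. Next to it stands a 14.1 kcal/mol barrier in electronic energy above the complex of the two partners at ωB97M-V/def2-TZVP//B3LYP-D3(BJ)/def2-SVP in the gas phase.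

Do the two new bonds form together, or one after the other? Along the path N2-C9 changes before N1-C7. For each bond taken alone, N2-C9 reaches half of its change at 49% of the stretch of the path in which the bonds change, and N1-C7 reaches half of its change at 66% of that stretch. The path has a single stage.

The same two bonds, N2-C9 and N1-C7, are the ones to read next: at 75% of the stretch of the path in which the bonds change the electronic energy at B3LYP-D3(BJ)/def2-SVP in the gas phase is 7.7 kcal/mol below the complex of the two partners, with N2-C9 at 1.53 Å (bond order 0.94), N1-C7 at 2.00 Å (0.65). At 75% of that stretch the path is not yet at its end: the energy there lies 40.4 kcal/mol above the minimum at the product end of the path. The whole step has a reaction energy of -48.1 kcal/mol in electronic energy between the minima at the two ends of the path at B3LYP-D3(BJ)/def2-SVP in the gas phase.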